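Take the bonds that have to be made and broken in `CC(C)[C@H:1]1[CH:10]=[CH:11][CH2:6][CH:3]=[CH:7]1>>CC(C)[c:1]1[cH:10][cH:11][cH:6][cH:3][cH:7]1.[H][H]`. As drawn, from left to right, this step is a loss of dihydrogen from a cyclohexa-1,4-diene to an arene. H1-H6 is the one new bond, and the two that break are H1-C1 and C6-H6. Where do you find those two hydrogens? Look at the left-hand molecule, a ring of six carbons. C1 carries H1 and an isopropyl group. C6, across the ring from C1, carries H6 and a second hydrogen. C1 and C6 are linked through C10 and C11 on one side and through C7 and C3 on the other. And the ring bonds? In the arene, C1-C10, C1-C7, C11-C6 and C6-C3 gain double-bond character, while C10-C11 and C3-C7, the double bonds of the diene, give up theirs. No structure was relaxed in a solvent model: each such model acts on the gas-phase geometries as they are; the level is B3LYP-D3(BJ)/def2-SVP throughout, and the kind of energy is electronic; a barrier is counted from the reactant at its lowest located minimum. This step has a barrier of 45.3 kcal/mol in the gas phase and one of 44.9 kcal/mol in a conductor-like polarizable continuum model of toluene, and the shift is -0.4 kcal/mol. Across the 117 steps counted in this class, this change of medium moves the barrier by -0.2 kcal/mol in the median; -0.3 kcal/mol to -0.1 kcal/mol covers eight of ten steps; this step, itself counted, lies below that span. As for a further step of this class, to get the barrier in the conductor-like model of toluene, take 0.2 kcal/mol off the one in the gas phase; the margin that goes with the estimate is 0.1 kcal/mol (so far does the span reach from its median); the margin speaks of the shift alone and leaves open whether the continuum model is right. For the step at hand, 45.3 kcal/mol less 0.2 kcal/mol gives 45.1 kcal/mol; the barrier computed in the conductor-like model of toluene is 44.9 kcal/mol, so that 0.2 kcal/mol lies between the two, outside the margin; with nothing taken off the gap would be 0.4 kcal/mol.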